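`O=[C:8]1[CH:3]=[C:9](Oc2ccccc2)[CH2:5]1`

The bonds at issue, C8-C5, C8-C3, C9-C5 and C3-C9, are read from the labelled reaction `O=[C:8]1[CH:3]=[C:9](Oc2ccccc2)[CH2:5]1>>O=[C:8]=[CH:3][C:9](Oc1ccccc1)=[CH2:5]`. As drawn, from left to right, this step is an electrocyclic ring opening of a cyclobutenone to a vinylketene. The reactant is a cyclobutenone, and its ring is four-membered. C8 carries the carbonyl oxygen and is bonded to C3 and C5. C3 bears one hydrogen and shares the ring double bond with C9. C9 carries a phenoxy group, whose oxygen links it to an unsubstituted benzene ring. C5 is a methylene carbon bonded to C9 and C8. The product is an open chain with a ketene unit at one end and a terminal alkene at the other. C8-C5 breaks, and no bond forms between atoms that were unbonded in the reactant. C8-C3 rises to a double bond, which places C8 between C3 and the oxygen as the central carbon of the ketene. C3-C9 drops to a single bond, and this bond links the ketene unit to the alkene. C9-C5 rises to a double bond, and C5 becomes the methylene end of the product. The geometries are those optimised in the gas phase, and a solvent model enters by single-point energies on them; one level serves throughout, B3LYP-D3(BJ)/def2-SVP, and the energies are electronic; a barrier is counted from the reactant at its lowest located minimum. For this step a barrier of 23.2 kcal/mol in the gas phase stands beside one of 25.0 kcal/mol in a conductor-like polarizable continuum model of acetonitrile, a shift of +1.8 kcal/mol with the change of medium. In the class as counted, 919 steps, eight of ten shifts lie from +0.4 kcal/mol to +2.1 kcal/mol, around a median of +1.4 kcal/mol; this step, itself counted, lies within that span. Turning to a further step of this class, add 1.4 kcal/mol to the value in the gas phase, and the result estimates that step's barrier in the conductor-like model of acetonitrile; the margin that goes with the estimate is 1.0 kcal/mol, the span's greatest distance from the median; such a margin leaves the continuum model's own error aside; with 1.0 kcal/mol of margin on 1.4 kcal/mol, eight cases of ten share the sign of the shift, while its size runs from +0.4 kcal/mol to +2.1 kcal/mol. Carried out on this step, the rule gives 23.2 kcal/mol plus 1.4 kcal/mol, that is 24.6 kcal/mol; the calculation in the conductor-like model of acetonitrile gives 25.0 kcal/mol, a distance of 0.4 kcal/mol, inside the margin; had nothing been added, 1.8 kcal/mol would lie between the two.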